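In `C[C:7]#[N+:8][C-:2](c1ccoc1)[CH:3]=[CH2:5]>>C[C:7]1=[N:8][C:2](c2ccoc2)=[CH:3][CH2:5]1` one bond has to be made, C7-C5, and none is drawn as breaking. As drawn, from left to right, this step is a 1,5-electrocyclisation of a C-vinyl nitrile ylide. In the reactant `[CH2:5]=[CH:3][C-:2]([N+:8]#[C:7]C)c1ccoc1` the atoms C7, N8, C2, C3 and C5 form an open chain, with a formal positive charge on N8 and a formal negative charge on C2. C7 carries the methyl group and is joined to N8 by a triple bond as drawn. C2 carries the furan ring, and C3 and C5 make up the vinyl group on C2, with C5 as its methylene end. C7 and C5 are the two ends of the chain, so C7-C5 closes a ring. The product `C[C:7]1=[N:8][C:2](c2ccoc2)=[CH:3][CH2:5]1` carries a five-membered ring beside the furan ring and bears no formal charges. In it C5 stands between C3 and C7 as a ring methylene group, and N8 stands between C7 and C2. The drawn bonds shift with the closure: C3-C5 drops to a single bond, C2-C3 rises to a double bond, and C7-N8 is drawn triple on the left and double on the right. The furan ring stays on C2 and the methyl group stays on C7 on both sides. The drawings alone leave the energy profile open.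

What follows is electronic energy at B3LYP-D3(BJ)/def2-SVP in the gas phase wherever nothing else is named, with each barrier counted from the minimum at the reactant end of the path. The bond orders are of Wiberg's kind, in the IAO basis and the charges are IAO charges. Where does the transition state lie? The transition state lies at 32% of the stretch of the path in which the bonds change. C7-C5 is the bond to look at there: at 32% of the stretch of the path in which the bonds change the electronic energy at B3LYP-D3(BJ)/def2-SVP in the gas phase is 11.3 kcal/mol above the minimum at the reactant end of the path, with C7-C5 at 2.44 Å (bond order 0.31). How high is the barrier? The calculation gives a barrier in electronic energy above the minimum at the reactant end of the path at B3LYP-D3(BJ)/def2-SVP in the gas phase that comes to 11.3 kcal/mol, and beside it a barrier in electronic energy above the minimum at the reactant end of the path at ωB97M-V/def2-TZVP//B3LYP-D3(BJ)/def2-SVP in the gas phase that comes to 8.8 kcal/mol. How far has the bond change come at the transition state? Judged by how far the bond change has come at the transition state, 24% (under 40% early, over 60% late), the transition state is early; the per cent of the stretch says where it lies on the way, which is another measure. Where along the stretch does C7-C5 reach the midpoint of its change? C7-C5 reaches half of its change at 52% of the stretch of the path in which the bonds change. The path runs in one stage. C7-C5 is again the bond to look at: at 96% of the stretch of the path in which the bonds change the electronic energy at B3LYP-D3(BJ)/def2-SVP in the gas phase is 29.3 kcal/mol below the minimum at the reactant end of the path, with C7-C5 at 1.70 Å (bond order 0.94). The point at 96% of that stretch is not the path's end: its energy stands 15.0 kcal/mol above the minimum at the product end of the path. For the whole step the calculation finds a reaction energy in electronic energy between the minima at the two ends of the path at B3LYP-D3(BJ)/def2-SVP in the gas phase that comes to -44.3 kcal/mol. B3LYP-D3(BJ)/def2-SVP puts this step's reaction energy too high: on the same geometries ωB97M-V/def2-TZVP gives -53.5 kcal/mol.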